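On seeing the structures, the forecaster thought of an unassisted four-centre exchange, in which dihydrogen would add across the single bond between a carbonyl carbon and the oxygen next to it. The reaction as drawn is `[H]/N=C(/C)[O:9][C:3](N)=O.[H][H]>>[H]/N=C(/C)[OH:9].N[CH:3]=O`. Four bonds are at stake. C3-Ha forms and O9-Hb forms. Hb-Ha breaks and O9-C3 breaks. The reacting atoms close a ring of four atoms at the transition state.

What would such a step cost? The forecaster reasoned that nothing outside the substrate would help the splitting of dihydrogen. It reasoned that the carbonyl group should let C3 take up a hydride-like hydrogen, while the amino group on C3 should blunt that readiness. The forecaster judged that the small ring with two hydrogens in it would be an awkward frame for moving hydrogen, and that the bond in dihydrogen would be hard to break. The barrier was therefore expected to be very high. The forecaster thought that the exchange of bonds should leave the energy nearly balanced, so that the transition state should lie midway along the path. It pictured Hb-Ha as stretched beyond its resting length there, with C3-Ha expected to be still long.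

What has to be known before any of this can be tested? The names come to begin with: partner A is `[H][H]`, which bears Ha and Hb, and partner B is `[H]/N=C(/C)[O:9][C:3](N)=O`, which bears C3 and O9. Then the geometry. How long is the bond in partner A before anything happens, and how long at the saddle point? The optimised structures show Hb-Ha measuring 0.76 Å at the reactant end of the path and Hb-Ha measuring 0.93 Å at the transition state. On that distance, the forecast of 1.05 Å for Hb-Ha came out 0.12 Å too long, which counts as a hit. Where does the new bond to carbon stand? The saddle point has C3-Ha measuring 1.61 Å, and the path ends with C3-Ha measuring 1.11 Å at the product end of the path. The blind forecast of 1.45 Å for C3-Ha at the transition state came out 0.16 Å too short. The other two bonds of the ring complete the geometry: the calculation finds O9-Hb measuring 1.36 Å and O9-C3 measuring 1.94 Å. That this is a true saddle point is seen from a single imaginary frequency of 1400i cm-1.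

Lengths alone do not say how far each bond has come. For that a scale is needed: the charges are IAO charges and the bond orders are of Wiberg's kind, in the IAO basis, at B3LYP-D3(BJ)/def2-SVP. On this scale O9-C3 has made 65% of its change in bond order at the transition state, and Hb-Ha has made 52% of its change in bond order. For the two forming bonds, C3-Ha has made 32% of its change in bond order, and O9-Hb has made 34% of its change in bond order. Over the whole ring, the four forming and breaking bonds have made 46% of their change in bond order on average. As to the place of the saddle point on the path, the blind forecast that the transition state would be central holds: this is a central transition state.

Which way does charge move between the two molecules? In the computed structure partner A has given up 0.13 e of charge at the transition state.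

Now the energies, and with them the question of what they are counted from: barriers are counted from the complex of the two partners; unless something else is named they are given in electronic energy, in the gas phase, at ωB97M-V/def2-TZVP//B3LYP-D3(BJ)/def2-SVP. Where does the cost sit? A split of the climb from the separated molecules is at hand: the 8.6 kcal/mol of electronic energy to distort partner A, the 51.2 kcal/mol of electronic energy to distort partner B and the electronic interaction energy of 6.5 kcal/mol between them add up to the barrier of 66.3 kcal/mol in electronic energy above the separated molecules at B3LYP-D3(BJ)/def2-SVP in the gas phase. What lies at the end of the path? The products come with a -8.4 kcal/mol reaction energy in electronic energy between the minima at the two ends of the path at ωB97M-V/def2-TZVP//B3LYP-D3(BJ)/def2-SVP in the gas phase. At this level and between these minima, the step is more downhill than the near balance that the forecaster expected. How high, finally, is the climb itself? The saddle point stands at a barrier in electronic energy above the complex of the two partners at ωB97M-V/def2-TZVP//B3LYP-D3(BJ)/def2-SVP in the gas phase that comes to 72.1 kcal/mol. Against this number, the blind forecast of 70.0 kcal/mol for the barrier in electronic energy above the complex of the two partners at ωB97M-V/def2-TZVP//B3LYP-D3(BJ)/def2-SVP in the gas phase came out 2.1 kcal/mol too low.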